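The diene `[CH2:8]=[CH:6]/[CH:5]=[CH:9]/C(F)(F)F` carries a trifluoromethyl group on its terminus C9, while its other terminus C8 is an unsubstituted methylene end. In the alkene `[CH2:3]=[C:7](C)[N+](=O)[O-]`, C7 bears both a methyl group and a nitro group, and C3 is a plain methylene end. The product `C[C@@:7]1([N+](=O)[O-])[CH2:8][CH:6]=[CH:5][C@@H:9](C(F)(F)F)[CH2:3]1` shows what has to happen. C8-C7 forms and C9-C3 forms, which closes a six-membered ring. C6-C5 rises to a double bond, whereas C8-C6, C5-C9 and C7-C3 each drop to a single bond. The reacting atoms form a ring of six atoms at the transition state, and the path treated is the exo one.

The forecaster reasoned that the nitro group should make the alkene a willing partner. It reasoned that the trifluoromethyl group would draw electron density out of the diene as well, so that the pairing of the two partners would be weak and the barrier should go up. The methyl group on C7 was expected to add a further cost as C7 becomes quaternary. For the reaction energy, the forecaster argued that the exchange of two pi bonds for two sigma bonds should release much energy, tempered by the expected loss of conjugation and by the new quaternary centre.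

For the energies, the level is ωB97M-V/def2-TZVP//B3LYP-D3(BJ)/def2-SVP in the gas phase and the energies are given in electronic energy, unless something else is named; a barrier is counted from the separated molecules. The saddle point lies at a barrier of 18.2 kcal/mol in electronic energy above the separated molecules at ωB97M-V/def2-TZVP//B3LYP-D3(BJ)/def2-SVP in the gas phase. On the height of this climb: the blind forecast of 24.0 kcal/mol for the barrier in electronic energy above the separated molecules at ωB97M-V/def2-TZVP//B3LYP-D3(BJ)/def2-SVP in the gas phase lies 5.8 kcal/mol over the calculated value. The product side closes with a -51.2 kcal/mol reaction energy in electronic energy between the separate, relaxed molecules of the two sides at ωB97M-V/def2-TZVP//B3LYP-D3(BJ)/def2-SVP in the gas phase. The blind forecast of -38.0 kcal/mol for the reaction energy in electronic energy between the separate, relaxed molecules of the two sides at ωB97M-V/def2-TZVP//B3LYP-D3(BJ)/def2-SVP in the gas phase lies 13.2 kcal/mol over the calculated value.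

The same saddle point can be quoted in other kinds of energy. As a start, going from electronic energy to electronic energy with zero-point energy at B3LYP-D3(BJ)/def2-SVP in the gas phase raises the barrier, counted from the separated molecules, by 1.8 kcal/mol. Next, going from electronic energy to enthalpy at B3LYP-D3(BJ)/def2-SVP in the gas phase moves the barrier, counted from the separated molecules, by 1.0 kcal/mol, which counts as about the same. With the entropy term included, the calculation finds a barrier of 33.9 kcal/mol in free energy (harmonic, 1 atm) above the separated molecules at ωB97M-V/def2-TZVP//B3LYP-D3(BJ)/def2-SVP in the gas phase. The other treatment of the low modes leads to a barrier of 34.3 kcal/mol in free energy (low modes after Grimme, 1 atm) above the separated molecules at ωB97M-V/def2-TZVP//B3LYP-D3(BJ)/def2-SVP in the gas phase. The standard state of a free energy names the reference concentration or pressure at which every species is counted, and for dissolved species it is conventionally a molar concentration. In that standard state the harmonic value is a barrier of 32.0 kcal/mol in free energy (harmonic, 1 M) above the separated molecules at ωB97M-V/def2-TZVP//B3LYP-D3(BJ)/def2-SVP in the gas phase, and its counterpart is a barrier of 32.4 kcal/mol in free energy (low modes after Grimme, 1 M) above the separated molecules at ωB97M-V/def2-TZVP//B3LYP-D3(BJ)/def2-SVP in the gas phase.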